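Two bonds have to be made in `CC[CH:4]=[N+:8]=[N-:3].C/[N:2]=[CH:1]/CCC#N>>CC[C@H:4]1[N:8]=[N:3][N:2](C)[C@H:1]1CCC#N`: C4-C1 and N3-N2. No bond is drawn as breaking outright. C4-N8 drops to a single bond, and C1-N2 drops to a single bond. C4 is the carbon end of the diazo unit and N3 its terminal nitrogen, with N8 between them. C1 and N2 are the two atoms of the imine double bond, so one partner brings three ring atoms and the other brings two. The product is a ring of five atoms, C4, N8, N3, N2 and C1, with an ethyl group on C4, a methyl group on N2 and a chain ending in the cyano group on C1. The formal charges drawn on N8 and N3 are gone from the product.

The step drawn here, read from left to right, is a 1,3-dipolar cycloaddition of a diazo compound to an imine.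

The saddle point of this step is one structure, yet its barrier can be quoted as several numbers, each of them correct. How high is it in one stated convention? How far does the figure move when the geometries stay and the level of theory changes? And what does a continuum medium do to it? One convention has to be fixed at the outset. Energies are given in electronic energy at ωB97M-V/def2-TZVP//B3LYP-D3(BJ)/def2-SVP in the gas phase and a barrier is counted from the separated molecules, unless something else is named. For the saddle point, where the reacting atoms form a ring of five atoms, the calculation finds a barrier of 16.3 kcal/mol at ωB97M-V/def2-TZVP//B3LYP-D3(BJ)/def2-SVP in the gas phase, in electronic energy, above the separated molecules.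

Now the level of theory, with the geometries held. Side by side, the barrier in electronic energy above the separated molecules in the gas phase, always with the saddle point and the minima on both sides as optimised at B3LYP-D3(BJ)/def2-SVP, comes to 13.0 kcal/mol at B3LYP-D3(BJ)/def2-SVP, 21.0 kcal/mol at B3LYP/6-31G(d), 16.1 kcal/mol at B3LYP-D3(BJ)/def2-TZVP, 12.1 kcal/mol at PBE0-D3(BJ)/def2-SVP and 16.3 kcal/mol at ωB97M-V/def2-TZVP. Each value can also be read against the level that produced the geometries. In the first comparison, in electronic energy in the gas phase, the change from B3LYP-D3(BJ)/def2-SVP to B3LYP/6-31G(d)//B3LYP-D3(BJ)/def2-SVP raises the barrier, counted from the separated molecules, by 8.0 kcal/mol. Next in the series, in electronic energy in the gas phase, the change from B3LYP-D3(BJ)/def2-SVP to B3LYP-D3(BJ)/def2-TZVP//B3LYP-D3(BJ)/def2-SVP raises the barrier, counted from the separated molecules, by 3.1 kcal/mol. Third, in electronic energy in the gas phase, the change from B3LYP-D3(BJ)/def2-SVP to PBE0-D3(BJ)/def2-SVP//B3LYP-D3(BJ)/def2-SVP moves the barrier, counted from the separated molecules, by 0.9 kcal/mol: the two values count as about the same.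

Continuum models of the medium come last. At B3LYP-D3(BJ)/def2-SVP, in electronic energy, a conductor-like polarizable continuum model of acetonitrile in place of the gas phase raises the barrier, counted from the separated molecules, by 1.8 kcal/mol, while at B3LYP-D3(BJ)/def2-SVP, in electronic energy, the SMD (solvation model based on density) continuum model of acetonitrile in place of the gas phase raises the barrier, counted from the separated molecules, by 1.3 kcal/mol. A second solvent receives the same two treatments. At B3LYP-D3(BJ)/def2-SVP, in electronic energy, a conductor-like polarizable continuum model of toluene in place of the gas phase raises the barrier, counted from the separated molecules, by 1.1 kcal/mol, while at B3LYP-D3(BJ)/def2-SVP, in electronic energy, the SMD (solvation model based on density) continuum model of toluene in place of the gas phase raises the barrier, counted from the separated molecules, by 1.1 kcal/mol.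

There remains the question of where the step leads. The step has a -21.2 kcal/mol reaction energy at ωB97M-V/def2-TZVP//B3LYP-D3(BJ)/def2-SVP in the gas phase, in electronic energy, between the minima at the two ends of the path. Its path also shows a -16.9 kcal/mol reaction energy at B3LYP-D3(BJ)/def2-SVP in the gas phase, in electronic energy, between the minima at the two ends of the path.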